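For the reaction `[CH2:1]=[NH+:4][CH2-:5].CO[CH:8]=[CH2:9]>>CO[C@H:8]1[CH2:5][NH:4][CH2:1][CH2:9]1`, how high is the barrier, how long are the two forming bonds at the transition state, and where along the path does that transition state stand?

The forecaster could see the structures, the bonds that change, the level, the medium and the question asked; it could see no number of the calculation. The step drawn here, read from left to right, is a 1,3-dipolar cycloaddition of an azomethine ylide to an alkene. Partner A is `[CH2:1]=[NH+:4][CH2-:5]`, which bears C1, N4 and C5, and partner B is `[CH2:9]=[CH:8]OC`, which bears C8 and C9.

The drawing comes first. In partner A, C1 and C5 flank the positively charged N4, and C5 carries the formal negative charge. In partner B, C8 carries the methoxy group and C9 is the terminal carbon of the double bond. Two new bonds form, C1-C9 and C5-C8, and a five-membered ring closes. C1-N4 drops to a single bond, and C9-C8 drops to a single bond. In the product the methoxy group stands on the ring carbon C8, which is bonded to C5 and C9.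

The forecaster pictured the unsubstituted ylide as a very reactive dipole whose filled orbital would lie high. It reasoned that the oxygen of partner B would donate into the double bond and push the empty orbital of the alkene up. It judged that the filled orbital of the ylide and the empty orbital of the alkene would make up the main interaction. The forecaster concluded that this mismatch should raise the barrier above that of a plain alkene, but that the reactivity of the ylide would offset part of that cost.

On the lengths, the forecaster argued that the oxygen would polarise the alkene and, mistakenly, that it would concentrate the empty orbital on C9; in fact the empty orbital is larger on C8, and it is the filled one that is larger on C9. C9 would also be the end without a substituent. The forecaster inferred that C1-C9 would be the shorter of the two forming bonds at the transition state and that C5-C8 would be noticeably longer.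

On the position of the transition state, the forecaster reasoned that two strong carbon-carbon bonds would replace a weak pi bond and a charge-separated dipole. It concluded that the step should release much energy and that the transition state should come early with both new bonds still long.

Now to the calculation: unless the sentence names something else, read every energy as electronic energy with zero-point energy at ωB97M-V/def2-TZVP on geometries from B3LYP-D3(BJ)/def2-SVP in the gas phase and every barrier as measured from the complex of the two partners. The path has a single stage.

The frontier orbitals of the partners come next. Partner A has the HOMO of partner A at -4.3 eV at B3LYP-D3(BJ)/def2-SVP and the LUMO of partner A at 0.1 eV at B3LYP-D3(BJ)/def2-SVP. Partner B has the HOMO of partner B at -6.1 eV at B3LYP-D3(BJ)/def2-SVP and the LUMO of partner B at 0.7 eV at B3LYP-D3(BJ)/def2-SVP. Setting the two pairings side by side, the gap from the HOMO of partner B to the LUMO of partner A at B3LYP-D3(BJ)/def2-SVP, 6.2 eV, is larger than the gap from the HOMO of partner A to the LUMO of partner B at B3LYP-D3(BJ)/def2-SVP, 5.0 eV.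

How high is the climb from the complex? Level after level on the same structures (the saddle point and the minima on both sides, from B3LYP-D3(BJ)/def2-SVP), the barrier in electronic energy with zero-point energy above the complex of the two partners in the gas phase reads 4.9 kcal/mol at B3LYP-D3(BJ)/def2-SVP, 5.6 kcal/mol at B3LYP/6-31G(d), 6.1 kcal/mol at M06-2X/def2-TZVP, 3.4 kcal/mol at PBE0-D3(BJ)/def2-SVP and 6.1 kcal/mol at ωB97M-V/def2-TZVP. The blind forecast of 8.0 kcal/mol for the barrier in electronic energy with zero-point energy above the complex of the two partners at ωB97M-V/def2-TZVP//B3LYP-D3(BJ)/def2-SVP in the gas phase was 1.9 kcal/mol too high, which counts as a hit. The step as a whole comes to a -62.7 kcal/mol reaction energy between the minima at the two ends of the path, in electronic energy with zero-point energy at ωB97M-V/def2-TZVP//B3LYP-D3(BJ)/def2-SVP in the gas phase.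

Now the geometry of the saddle point. The optimised structure has C1-C9 at 2.39 Å at the transition state. The forecast of 2.20 Å for C1-C9 was 0.19 Å too short. Its companion in the ring is C5-C8 at 2.52 Å. On this distance, the forecast of 2.45 Å for C5-C8 was 0.07 Å too short, which counts as a hit. C5-C8 at the transition state, 2.52 Å, is longer than C1-C9, 2.39 Å. The path closes on C1-C9 at 1.54 Å at the product end of the path and C5-C8 at 1.57 Å.

The last question concerns the electronic structure of the saddle point. By bond order is meant the Wiberg bond order in the IAO basis, by charge the IAO charge, at B3LYP-D3(BJ)/def2-SVP. The forming bonds show a C1-C9 bond order of 0.28 at the transition state and a C5-C8 bond order of 0.25. Of the bonds the partners bring along, the same structure shows a C1-N4 bond order of 1.35, a C9-C8 bond order of 1.61 and an N4-C5 bond order of 1.31. Partner A has given up 0.08 e of charge at the transition state, and partner B has taken up 0.08 e of charge at the transition state. C1-C9 stands at 26% of its change in bond order at the transition state, and C5-C8 stands at 23% of its change in bond order. C1-C9 and C5-C8 are about equally far along at the transition state. The two forming bonds have made 25% of their change in bond order on average at the transition state. The blind forecast that the transition state would be early holds: the transition state is early.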